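Bonds to make and break, by atom label, read straight off the drawing: `c1ccc([C:8]#[N+:2][CH2-:6])cc1.Fc1ccccc1[C:1]#[CH:7]>>Fc1ccccc1[C:1]1=[CH:7][CH2:6][N:2]=[C:8]1c1ccccc1`. As drawn, from left to right, this step is a 1,3-dipolar cycloaddition of a nitrile ylide to an alkyne. Two bonds form here: C8-C1 and C6-C7. Nothing breaks outright, and no pair of bonded atoms comes apart. C1-C7 drops from a triple to a double bond.

On the left, the nitrile ylide `[CH2-:6][N+:2]#[C:8]c1ccccc1`: a phenyl ring on C8, a triple bond from C8 to N2, and N2 bonded to the methylene carbon C6. Formal charges as drawn: plus on N2, minus on C6. Next to it, the alkyne `[CH:7]#[C:1]c1ccccc1F`: C7 is the terminal carbon and carries one hydrogen, C1 carries the aryl ring, and that ring has a fluorine on the carbon ortho to C1.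

On the right, a single molecule, `Fc1ccccc1[C:1]1=[CH:7][CH2:6][N:2]=[C:8]1c1ccccc1`: a five-membered ring of C1, C7, C6, N2 and C8, so one nitrogen and four carbons. C8 and N2 are joined by a double bond there, and the product has no formal charges. C6 is the ring's methylene carbon, bonded to N2 and C7. C8 holds the phenyl ring and C1 the fluorinated aryl ring. Note the pairing: the new C8-C1 bond joins the two aryl-bearing carbons, and the new C6-C7 bond joins the two carbons that carry hydrogen.

One set of geometries, optimised at B3LYP-D3(BJ)/def2-SVP, serves both levels; all energies are electronic energies in the gas phase; reaction energies are differences between the separate, relaxed molecules of the two sides. From B3LYP/def2-SVP to B3LYP-D3(BJ)/def2-SVP this step's reaction energy goes from -82.3 kcal/mol to -91.9 kcal/mol, a shift of -9.6 kcal/mol. Within the class, over 296 counted steps, the shift has its median at -7.3 kcal/mol; -9.4 kcal/mol to -5.8 kcal/mol holds eight of ten; this step is among those counted and lies under that span. Given a further step of the class, the class's rule gives its reaction energy at B3LYP-D3(BJ)/def2-SVP as the one at B3LYP/def2-SVP less 7.3 kcal/mol, with a margin of 2.1 kcal/mol, as far as that span reaches from the median; the margin is on the shift between the two levels alone, not on how accurate either level is. Worked on this step, -82.3 kcal/mol less 7.3 kcal/mol makes -89.6 kcal/mol; at B3LYP-D3(BJ)/def2-SVP the calculation gives -91.9 kcal/mol; the difference, 2.3 kcal/mol, is outside the margin.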